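Let us begin with the bonds, and you can follow them on `C=C[C:8]#[N+:4][O-:1].CN(C)/[CH:7]=[CH:3]/C#N>>C=C[C:8]1=[N:4][O:1][C@@H:7](N(C)C)[C@@H:3]1C#N`. Two bonds form: C8-C3 is a new bond between the two carbon atoms, and O1-C7 is a new bond from the oxide oxygen to the carbon that bears the dimethylamino group. C8-N4, drawn triple in `C=C[C:8]#[N+:4][O-:1]`, drops to a double bond. C3-C7, drawn double in `CN(C)/[CH:7]=[CH:3]/C#N`, drops to a single bond. What comes out of that? A ring of five atoms in `C=C[C:8]1=[N:4][O:1][C@@H:7](N(C)C)[C@@H:3]1C#N`, with the vinyl group still on C8, the cyano group on C3 and the dimethylamino group on C7.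

And at the saddle point? There the reacting atoms form a ring of five atoms: O1, N4, C8, C3 and C7. The saddle point and the minima on both sides of it were optimised at B3LYP-D3(BJ)/def2-SVP, and each other level you will meet is a single point on those geometries.

Now the questions. How high is the climb to this saddle point, and how does the number differ from one level to the next? Before any energy you need the convention: unless something else is named, an energy here is an electronic energy at B3LYP-D3(BJ)/def2-SVP in the gas phase, and a barrier is counted from the separated molecules. At the geometry's own level the climb comes out as a barrier of 6.4 kcal/mol in electronic energy above the separated molecules at B3LYP-D3(BJ)/def2-SVP in the gas phase. Beside it stands a -32.6 kcal/mol reaction energy in electronic energy between the separate, relaxed molecules of the two sides at B3LYP-D3(BJ)/def2-SVP in the gas phase.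

Keep the same functional name and take the other basis sets one by one. What does the Pople set give? The calculation finds a barrier of 4.7 kcal/mol in electronic energy above the separated molecules at B3LYP-D3(BJ)/6-31G(d)//B3LYP-D3(BJ)/def2-SVP in the gas phase. As for the shift, set against B3LYP-D3(BJ)/def2-SVP, B3LYP-D3(BJ)/6-31G(d)//B3LYP-D3(BJ)/def2-SVP lowers the barrier, counted from the separated molecules, by 1.7 kcal/mol, both in electronic energy in the gas phase. Next, the triple-zeta set gives a barrier of 8.7 kcal/mol in electronic energy above the separated molecules at B3LYP-D3(BJ)/def2-TZVP//B3LYP-D3(BJ)/def2-SVP in the gas phase. Here set against B3LYP-D3(BJ)/def2-SVP, B3LYP-D3(BJ)/def2-TZVP//B3LYP-D3(BJ)/def2-SVP raises the barrier, counted from the separated molecules, by 2.3 kcal/mol, both in electronic energy in the gas phase.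

Now go back to the basis set of the geometry and take the next name. This single point yields a barrier of 7.3 kcal/mol in electronic energy above the separated molecules at PBE0-D3(BJ)/def2-SVP//B3LYP-D3(BJ)/def2-SVP in the gas phase. On the shift, set against B3LYP-D3(BJ)/def2-SVP, PBE0-D3(BJ)/def2-SVP//B3LYP-D3(BJ)/def2-SVP moves the barrier, counted from the separated molecules, by 0.9 kcal/mol, which counts as about the same, both in electronic energy in the gas phase.

Two names remain, both with their own basis sets. One of them returns a barrier of 10.8 kcal/mol in electronic energy above the separated molecules at ωB97X-D/6-311+G(d,p)//B3LYP-D3(BJ)/def2-SVP in the gas phase, along with a -38.2 kcal/mol reaction energy in electronic energy between the separate, relaxed molecules of the two sides at ωB97X-D/6-311+G(d,p)//B3LYP-D3(BJ)/def2-SVP in the gas phase. For this one, set against B3LYP-D3(BJ)/def2-SVP, ωB97X-D/6-311+G(d,p)//B3LYP-D3(BJ)/def2-SVP raises the barrier, counted from the separated molecules, by 4.4 kcal/mol, both in electronic energy in the gas phase. The other has a barrier of 10.8 kcal/mol in electronic energy above the separated molecules at ωB97M-V/def2-TZVP//B3LYP-D3(BJ)/def2-SVP in the gas phase, along with a -42.2 kcal/mol reaction energy in electronic energy between the separate, relaxed molecules of the two sides at ωB97M-V/def2-TZVP//B3LYP-D3(BJ)/def2-SVP in the gas phase. And its shift? Set against B3LYP-D3(BJ)/def2-SVP, ωB97M-V/def2-TZVP//B3LYP-D3(BJ)/def2-SVP raises the barrier, counted from the separated molecules, by 4.4 kcal/mol, both in electronic energy in the gas phase.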